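Which bonds change between which atoms in the step `CNC(=O)[CH2:7]/[CH:1]=[CH:9]\[CH:2]=[CH2:5]>>CNC(=O)/[CH:7]=[CH:1]\[CH:9]=[CH:2]/[CH3:5]`, and what barrier does the calculation give for it?

C7 is a methylene carbon, and H7 is one of its two hydrogens. Its two other neighbours are the carbonyl carbon of an amide group, whose nitrogen carries one hydrogen and one methyl group, and C1, which begins an unsaturated carbon chain. C5 is the methylene end of that chain and bears nothing but its two hydrogens. As drawn, from left to right, this step is a [1,5]-sigmatropic hydrogen shift.

Read along the chain, the five carbons run C7, C1, C9, C2, C5. Between them lie the single bond C7-C1, the double bond C1-C9, the single bond C9-C2 and the double bond C2-C5. The reactant therefore holds a diene from C1 to C5, and C7 separates this diene from the carbonyl carbon. C1, C9 and C2 each bear one hydrogen and no other substituent. Reactant and product are isomers, and both are uncharged as drawn.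

One bond breaks and one forms: H7-C7 breaks, and H7-C5 forms. The four carbon-carbon bonds of the chain all change their order. C7-C1 rises to a double bond, and C9-C2 rises to a double bond. C1-C9 drops to a single bond, and C2-C5 drops to a single bond. The amide group and the methyl group on its nitrogen keep their bonds as drawn.

The product has a methyl group at C5, which now bears the former H7 and its two original hydrogens. C7 now bears one hydrogen and the amide group, and its new double bond to C1 places the diene directly on the carbonyl carbon.

Counted from the reactant at its lowest located minimum; in this class one molecule passes through the saddle point; all at B3LYP-D3(BJ)/def2-SVP, geometries and harmonic frequencies too, as an ideal gas at 298.15 K and 1 atm. A Gibbs free energy of activation adds to the electronic barrier the changes in zero-point energy, thermal enthalpy and, times minus the temperature, entropy. This reaction's barrier: 34.0 kcal/mol in electronic energy, 33.1 kcal/mol in free energy; the correction is -0.9 kcal/mol. In the 610 reactions counted for this class the median correction is -1.9 kcal/mol, four in five from -2.9 kcal/mol to -1.1 kcal/mol; here it lies over that range. For a further reaction of the class: its electronic barrier less 1.9 kcal/mol, margin 1.0 kcal/mol: enough in at least four of five counted reactions. Here: 32.1 kcal/mol with the median correction, 33.1 kcal/mol by the calculation: 1.0 kcal/mol apart, inside the margin; the margin is the longer of that range's two sides from the median, so a reaction beyond the end nearer the median can still lie inside it.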